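The question is which bonds change in the step `CC(C)(C)O[C@H:4]1[CH:1]=[C:3](C)[O:6]1>>CC(C)(C)O/[CH:4]=[CH:1]/[C:3](C)=[O:6]`, and what barrier the calculation gives for it. In the reactant, C4 bears a tert-butoxy group through its oxygen, one hydrogen and the ring oxygen O6, and it is the only stereocentre drawn; its neighbour C1 bears one hydrogen, and C3 bears a methyl group. As drawn, from left to right, this step is a four-electron ring opening of a 2H-oxete. The reactant has a four-membered ring made up of C4, C1, C3 and O6, with a double bond between C1 and C3. The product is an open chain in which C3 carries its methyl group and O6 is a carbonyl oxygen. O6-C4 breaks. O6-C3 rises to a double bond. C3-C1 drops to a single bond. C1-C4 rises to a double bond, drawn with the tert-butoxy group and C3 trans to each other. The stereocentre at C4 is lost. Barriers are told in electronic energy, at B3LYP-D3(BJ)/def2-SVP; barriers are heights above the reactant at its lowest located minimum; the geometries are those optimised in the gas phase, and a solvent model enters by single-point energies on them. For this step a barrier of 10.2 kcal/mol in the gas phase stands beside one of 8.1 kcal/mol in a conductor-like polarizable continuum model of acetonitrile: the change of medium shifts the barrier by -2.1 kcal/mol. Looking at all 318 counted steps of this class, the same change of medium shifts the barrier by -1.7 kcal/mol in the median, and by -2.4 kcal/mol to -0.8 kcal/mol in eight of ten; this step, itself counted, lies within that span. Should a further step of the class come up, take 1.7 kcal/mol off its barrier in the gas phase to estimate the one in the conductor-like model of acetonitrile; the margin on that is 0.9 kcal/mol (so far does the span reach from its median); no error of a continuum model is in that margin, only the spread of the shift; the margin of this class is larger than half of its median shift (0.9 kcal/mol against 1.7 kcal/mol): in eight of ten counted steps the barrier shifts the same way, by -2.4 kcal/mol at one end and -0.8 kcal/mol at the other. For the step at hand, 10.2 kcal/mol less 1.7 kcal/mol gives 8.5 kcal/mol; the barrier computed in the conductor-like model of acetonitrile is 8.1 kcal/mol, and that leaves 0.4 kcal/mol, inside the margin; had nothing been taken off, 2.1 kcal/mol would lie between the two.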